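How high is the barrier of this step, and from where is it counted?

Begin with the reaction as drawn: `CC(C)=[S:4].Clc1ccc([C:7](=[O:1])[O:9][OH:5])cc1>>CC(C)=[S:4]=[O:5].Clc1ccc([C:7]([OH:1])=[O:9])cc1`. On the left, S4 is doubly bonded to a carbon that carries two methyl groups. In the other molecule, a benzene ring with a chlorine opposite C7 holds the acid group. C7 carries the carbonyl oxygen O1 and also O9, and the chain runs on through O5 to H5. Reading across the arrow, S4-O5 forms, O5-O9 and O5-H5 break, and H5-O1 forms. C7-O1 drops to a single bond, and O9-C7 rises to a double bond.

The step drawn here, read from left to right, is an oxidation of a thiocarbonyl compound at sulfur to a sulfine (a thiocarbonyl oxide) by a peracid.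

The forecaster pictured the oxygen passing to sulfur in one cyclic arrangement. It reasoned that the weak carbon-sulfur double bond and the two methyl groups would make S4 quite nucleophilic. The forecaster thought the chlorine would stabilize the developing carboxylate character, and that the hydrogen shift would keep charge separation small. The forecaster concluded that these features should keep the barrier low. The forecaster reasoned that a weak oxygen-oxygen bond would give way to a strong sulfur-oxygen bond, and that the new acid hydrogen would add to the gain. It expected the step to run downhill.

Now to the calculation. Energies are given in electronic energy at ωB97M-V/def2-TZVP//B3LYP-D3(BJ)/def2-SVP in the gas phase, unless something else is named, and a barrier is counted from the separated molecules. For this oxygen transfer the calculation finds a barrier of 15.3 kcal/mol in electronic energy above the separated molecules at ωB97M-V/def2-TZVP//B3LYP-D3(BJ)/def2-SVP in the gas phase. The blind forecast of 10.0 kcal/mol for the barrier in electronic energy above the separated molecules at ωB97M-V/def2-TZVP//B3LYP-D3(BJ)/def2-SVP in the gas phase was 5.3 kcal/mol too low.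

Next, the starting point of the count. The same saddle point carries a barrier of 20.7 kcal/mol in electronic energy above the complex of the two partners at ωB97M-V/def2-TZVP//B3LYP-D3(BJ)/def2-SVP in the gas phase. Counted from the complex of the two partners the barrier in electronic energy at B3LYP-D3(BJ)/def2-SVP in the gas phase is 10.0 kcal/mol higher than counted from the separated molecules. Keep basis-set superposition in mind: with a double-zeta basis, partners that sit close use each other's basis functions, so the complex and the saddle point both come out a few kcal/mol too low relative to the separated molecules.

The method is the next thing to vary. With the saddle point and the minima on both sides kept as optimised at B3LYP-D3(BJ)/def2-SVP, the barrier in electronic energy above the separated molecules in the gas phase comes to 4.5 kcal/mol at B3LYP-D3(BJ)/def2-SVP, 16.6 kcal/mol at M06-2X/6-311+G(d,p), 8.1 kcal/mol at PBE0-D3(BJ)/def2-SVP, 14.5 kcal/mol at ωB97X-D/def2-SVP and 15.3 kcal/mol at ωB97M-V/def2-TZVP. Now take the methods one at a time. Set against B3LYP-D3(BJ)/def2-SVP, PBE0-D3(BJ)/def2-SVP//B3LYP-D3(BJ)/def2-SVP raises the barrier, counted from the separated molecules, by 3.6 kcal/mol, both in electronic energy in the gas phase. Next, set against B3LYP-D3(BJ)/def2-SVP, ωB97X-D/def2-SVP//B3LYP-D3(BJ)/def2-SVP raises the barrier, counted from the separated molecules, by 10.0 kcal/mol, both in electronic energy in the gas phase. Finally, set against B3LYP-D3(BJ)/def2-SVP, M06-2X/6-311+G(d,p)//B3LYP-D3(BJ)/def2-SVP raises the barrier, counted from the separated molecules, by 12.1 kcal/mol, both in electronic energy in the gas phase.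

That leaves the place where the step leads. The step comes with a reaction energy of -51.5 kcal/mol in electronic energy between the separate, relaxed molecules of the two sides at ωB97M-V/def2-TZVP//B3LYP-D3(BJ)/def2-SVP in the gas phase. The blind forecast of -48.0 kcal/mol for the reaction energy in electronic energy between the separate, relaxed molecules of the two sides at ωB97M-V/def2-TZVP//B3LYP-D3(BJ)/def2-SVP in the gas phase was 3.5 kcal/mol too high. Its path has a reaction energy of -59.3 kcal/mol in electronic energy between the minima at the two ends of the path at ωB97M-V/def2-TZVP//B3LYP-D3(BJ)/def2-SVP in the gas phase. Its path also has a reaction energy of -48.9 kcal/mol in electronic energy between the minima at the two ends of the path at B3LYP-D3(BJ)/def2-SVP in the gas phase.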